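Start with what sits on the reacting atoms. In `C[N+:2](=[CH2:6])[N-:8]C(=O)C(F)(F)F` the methylene carbon C6 is doubly bonded to the positively charged N2, which also bears a methyl group. The neighbouring N8 carries the formal negative charge and is bonded to a carbonyl carbon with a trifluoromethyl group on it. The partner `[CH:7]#[CH:4]` has only hydrogen on C7 and C4.

What has to happen? C6-C7 forms and N8-C4 forms, C6-N2 drops to a single bond, and C7-C4 drops to a double bond. The product `CN1CC=CN1C(=O)C(F)(F)F` contains a five-membered ring.

How high would one put the climb from the structures alone? The forecaster reasoned that an alkyne without substituents offers no help of its own, so that the dipole's own reactivity should decide. It thought that the trifluoroacetyl group spreads out the negative charge of N8 and should thereby steady the starting dipole and make the step harder. The forecaster expected bending the linear alkyne to cost energy as well. For the reaction energy, the forecaster argued that trading two pi bonds for two sigma bonds should release much energy, and it expected the lost stabilisation of the dipole to take some of that back.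

A convention is needed for the energies: barriers are counted from the separated molecules; unless something else is named they are given in electronic energy, in the gas phase, at ωB97M-V/def2-TZVP//B3LYP-D3(BJ)/def2-SVP. For the saddle point the calculation finds a 10.2 kcal/mol barrier in electronic energy above the separated molecules at ωB97M-V/def2-TZVP//B3LYP-D3(BJ)/def2-SVP in the gas phase. The blind forecast of 19.0 kcal/mol for the barrier in electronic energy above the separated molecules at ωB97M-V/def2-TZVP//B3LYP-D3(BJ)/def2-SVP in the gas phase was 8.8 kcal/mol too high. Across the whole step it arrives at a reaction energy in electronic energy between the separate, relaxed molecules of the two sides at ωB97M-V/def2-TZVP//B3LYP-D3(BJ)/def2-SVP in the gas phase that comes to -60.2 kcal/mol. On that quantity, the blind forecast of -45.0 kcal/mol for the reaction energy in electronic energy between the separate, relaxed molecules of the two sides at ωB97M-V/def2-TZVP//B3LYP-D3(BJ)/def2-SVP in the gas phase was 15.2 kcal/mol too high.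

What do the other kinds of energy do to the same saddle point? With vibrations at their lowest level included, going from electronic energy to electronic energy with zero-point energy at B3LYP-D3(BJ)/def2-SVP in the gas phase raises the barrier, counted from the separated molecules, by 1.1 kcal/mol. Next, going from electronic energy to enthalpy at B3LYP-D3(BJ)/def2-SVP in the gas phase moves the barrier, counted from the separated molecules, by 0.2 kcal/mol, which counts as about the same. The step to free energy is another matter: going from electronic energy to free energy (harmonic, 1 atm) at B3LYP-D3(BJ)/def2-SVP in the gas phase raises the barrier, counted from the separated molecules, by 11.8 kcal/mol. With the low modes handled differently, going from electronic energy to free energy (low modes after Grimme, 1 atm) at B3LYP-D3(BJ)/def2-SVP in the gas phase raises the barrier, counted from the separated molecules, by 11.7 kcal/mol.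

A standard state fixes the concentration or pressure at which each species is counted, and for dissolved species the usual choice is one mole per litre in place of one atmosphere of gas. With that choice the result is a 20.2 kcal/mol barrier in free energy (harmonic, 1 M) above the separated molecules at ωB97M-V/def2-TZVP//B3LYP-D3(BJ)/def2-SVP in the gas phase.

What do other levels say on the same geometries? Side by side, keeping the structures of the saddle point and of the minima on both sides as B3LYP-D3(BJ)/def2-SVP gave them, the barrier in electronic energy above the separated molecules in the gas phase is 5.4 kcal/mol at B3LYP-D3(BJ)/def2-SVP, 6.9 kcal/mol at M06-2X/6-31G(d), 10.6 kcal/mol at ωB97X-D/6-311+G(d,p) and 10.2 kcal/mol at ωB97M-V/def2-TZVP. Against the geometry's own level, set against B3LYP-D3(BJ)/def2-SVP, M06-2X/6-31G(d)//B3LYP-D3(BJ)/def2-SVP raises the barrier, counted from the separated molecules, by 1.5 kcal/mol, both in electronic energy in the gas phase. Likewise, set against B3LYP-D3(BJ)/def2-SVP, ωB97X-D/6-311+G(d,p)//B3LYP-D3(BJ)/def2-SVP raises the barrier, counted from the separated molecules, by 5.2 kcal/mol, both in electronic energy in the gas phase.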